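`[CH:1]#[N+:4][O-:6].N#CC[N:7]=[CH2:3]>>N#CC[N:7]1[CH:1]=[N:4][O:6][CH2:3]1`

`C=C[C:1]#[N+:4][O-:6].N#CC[N:7]=[CH2:3]>>C=C[C:1]1=[N:4][O:6][CH2:3][N:7]1CC#N`

Each of the two reactions drawn here, read from left to right, is a 1,3-dipolar cycloaddition of a nitrile oxide to an imine.

Both reactions share the same imine, in which the methylene carbon C3 is double-bonded to N7 and N7 carries a cyanomethyl group. Both also share the nitrile oxide unit: C1 is triple-bonded to N4, N4 is bonded to O6, N4 bears a formal positive charge and O6 a formal negative charge. In the hydrogen member and the vinyl member alike, two bonds form: C1-N7 joins the nitrile oxide carbon to the imine nitrogen, and O6-C3 joins the oxygen to the methylene carbon. The drawing breaks no bond. C1-N4 drops to a double bond and N7-C3 drops to a single bond, while the formal charges on N4 and O6 disappear. The one group that is changed stands on C1: a hydrogen atom in the hydrogen member, a vinyl group in the vinyl member. C1 gains a bond, C1-N7, and the changed group is attached directly to this reacting atom. The cyanomethyl group takes part in neither new bond. Each product is a neutral five-membered ring of C1, N4, O6, C3 and N7 that keeps the group on C1 and the cyanomethyl group on N7.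

A barrier means, for both members, the height above the separated molecules; every barrier below is computed at B3LYP-D3(BJ)/def2-SVP in the gas phase; no lower barrier is named where the two lie within 1.0 kcal/mol; the geometries come from B3LYP-D3(BJ)/def2-SVP for both kinds of energy, the harmonic frequencies from the same level; to get the zero-point-corrected energy, the harmonic vibrations' zero-point energy is added to the electronic energy. In electronic energy the calculation gives 8.4 kcal/mol for the hydrogen member and 6.7 kcal/mol for the vinyl member; between the two lies a gap of 1.7 kcal/mol, the vinyl member being the lower. In the zero-point-corrected energy the barrier is 10.0 kcal/mol for the hydrogen member and 7.9 kcal/mol for the vinyl member: the vinyl member has the lower one, by 2.1 kcal/mol. Between electronic energy and the zero-point-corrected energy the two barriers move by +1.6 kcal/mol (the hydrogen member) and +1.2 kcal/mol (the vinyl member); taken as the vinyl member's barrier less the hydrogen member's, the gap is -1.7 kcal/mol in electronic energy and -2.1 kcal/mol in the zero-point-corrected energy, a move of 0.4 kcal/mol. Taking the counted pairs of the class together, 70 pairs of 61 reactions, the sizes of the moves have these medians: 1.0 kcal/mol for a barrier, 0.4 kcal/mol for a gap; for eight of ten gaps the move is 0.7 kcal/mol or less; among the 59 pairs with a called gap in electronic energy the order is the same in the zero-point-corrected energy for 58, the other way round for none and too close to call for 1; this pair is one of those counted. Where a further pair of the class comes in, the gap in electronic energy carries over to the zero-point-corrected energy as it is, within 0.7 kcal/mol in eight cases of ten; a single barrier is another matter: its median move, 1.0 kcal/mol, is at least twice the gap's, 0.4 kcal/mol; how true the harmonic treatment is lies outside these numbers. For this pair the gap's move is 0.4 kcal/mol: within the 0.7 kcal/mol of eight in ten; the vinyl member has the lower barrier in electronic energy and in the zero-point-corrected energy alike: the order holds.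

How often such an estimate holds was counted on some computed cases of the class; for further cases it may hold less often.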